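`N#CC[N:8]=[N+:3]=[N-:1].CC(=O)OC[C:7]1=[CH:5]CCC1`

Same in both reactions: the alkene partner `CC(=O)OC[C:7]1=[CH:5]CCC1`, a five-membered carbocycle with its double bond between C7 and C5. C7 also carries the methylene that links the ring to the ester group, while C5 carries one hydrogen. Also the same: the three-nitrogen chain of the azide, with N3 in the middle bearing the formal plus charge and N1 at the end bearing the formal minus charge. Here is the cyanomethyl reaction as drawn: `N#CC[N:8]=[N+:3]=[N-:1].CC(=O)OC[C:7]1=[CH:5]CCC1>>CC(=O)OC[C@:7]12CCC[C@H:5]1[N:1]=[N:3][N:8]2CC#N`. The methyl member starts from `C[N:8]=[N+:3]=[N-:1]` and meets the same alkene.

Reading the drawing: N8-C7 forms, and N1-C5 forms. The reacting atoms make a ring of five atoms at the transition state. C7-C5 drops to a single bond, and N8-N3 drops to a single bond.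

The one change is the group on N8, cyanomethyl in one member and methyl in the other. N8 gains a bond in this step, so the varied group sits directly on a reacting atom. The cyano group itself stands one carbon further off, on the carbon attached to N8. N1 lies at the opposite end of the chain.

Open questions for later me: what does the swap do to the barrier? Does the bond at the substituted nitrogen get as far in one member as in the other? What about the bond at the unsubstituted end? Do the two bonds form evenly? Where does the step end?

Energies next: energies are given in electronic energy at ωB97M-V/def2-TZVP//B3LYP-D3(BJ)/def2-SVP in the gas phase and a barrier is counted from the separated molecules, unless something else is named. In the calculation, going from the cyanomethyl member to the methyl member raises the barrier in electronic energy above the separated molecules at ωB97M-V/def2-TZVP//B3LYP-D3(BJ)/def2-SVP in the gas phase by 1.3 kcal/mol, from 15.8 kcal/mol to 17.1 kcal/mol.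

Now the two transition states, for which the bond orders are of Wiberg's kind, in the IAO basis, at B3LYP-D3(BJ)/def2-SVP. Start with N8-C7, the bond on the atom carrying the group. Then take N1-C5, at the opposite end of the chain. Placing both saddle points on their paths, the transition state is early in both members. Computed bond by bond, the two members are about the same in the mean share of their change in bond order that the two forming bonds have made, the share of its change in bond order that N8-C7 has made, the share of its change in bond order that N1-C5 has made and the synchronicity, all at the transition state.

Now the end of the step. The products are `CC(=O)OC[C@:7]12CCC[C@H:5]1[N:1]=[N:3][N:8]2CC#N` for cyanomethyl and `CC(=O)OC[C@@:7]12CCC[C@@H:5]1[N:1]=[N:3][N:8]2C` for methyl. In each, the new five-membered ring is fused to the carbocycle at C7 and C5, with a double bond drawn between N1 and N3. For these finished rings, the calculation has that the reaction energy in electronic energy between the separate, relaxed molecules of the two sides at ωB97M-V/def2-TZVP//B3LYP-D3(BJ)/def2-SVP in the gas phase for the cyanomethyl member, -37.9 kcal/mol, is lower than that for the methyl member, -35.0 kcal/mol.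

To keep beside the first pair of barriers, the level used for the geometries also has that the barrier in electronic energy above the separated molecules at B3LYP-D3(BJ)/def2-SVP in the gas phase for the cyanomethyl member, 8.0 kcal/mol, is lower than that for the methyl member, 10.9 kcal/mol.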